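Take the two molecules as drawn: `[CH:6]#[N+:2][NH-:3]` and `COC[C:7]1=[CH:1]CCC1`. What sits on the atoms that will react? On one side stands a chain of three heavy atoms, C6, N2 and N3. C6 carries one hydrogen. N3 carries one hydrogen and the negative formal charge, and N2 in the middle carries the positive one. On the other side stands a ring of five carbons with one double bond, and C1 and C7 are its two ends. C1 carries one hydrogen and a ring carbon. C7 carries the methoxymethyl group and a ring carbon, and it has no hydrogen at all.

Each molecule offers two ends, so you can pair them in two ways. One pairing is the methoxymethyl-bearing carbon at nitrogen path: `[CH:6]#[N+:2][NH-:3].COC[C:7]1=[CH:1]CCC1>>COC[C@:7]12CCC[C@H:1]1[CH:6]=[N:2][NH:3]2`. Here C6-C1 forms and N3-C7 forms. The other pairing is the methoxymethyl-bearing carbon at carbon path: `[CH:6]#[N+:2][NH-:3].COC[C:7]1=[CH:1]CCC1>>COC[C@@:7]12CCC[C@@H:1]1[NH:3][N:2]=[CH:6]2`. Here C6-C7 forms and N3-C1 forms. What do the two share? On both paths C1-C7 drops to a single bond and C6-N2 drops to a double bond. In both products C1 and C7 belong to the old carbon ring and also to the new ring, which holds C6, N2, N3, C1 and C7.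

Which pairing would you pick from the structures alone? The forecaster reasoned that C6 would have to pass close to whatever sits on its alkene carbon. The forecaster reasoned that a bond from C6 to C7 would put the dipole carbon next to the methoxymethyl group and a ring carbon. The forecaster thought that a bond from C6 to C1 would keep those groups out of the way, and that the nitrogen end would tolerate a busy carbon. The forecaster argued that C6 would act as the nucleophilic end of the dipole. The forecaster assumed that the alkyl groups would leave C7 as the better partner for N3. The forecaster expected that the methoxymethyl-bearing carbon at nitrogen path would have the lower barrier.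

Time for the energies. Unless something else is named, barriers are counted from the separated molecules and given in electronic energy, in the gas phase, at ωB97M-V/def2-TZVP//B3LYP-D3(BJ)/def2-SVP. The blind forecast that the methoxymethyl-bearing carbon at nitrogen path would have the lower barrier does not hold: the barrier in electronic energy above the separated molecules at ωB97M-V/def2-TZVP//B3LYP-D3(BJ)/def2-SVP in the gas phase on the methoxymethyl-bearing carbon at carbon path, 7.8 kcal/mol, and that on the methoxymethyl-bearing carbon at nitrogen path, 7.7 kcal/mol, are about the same.

Now go to the saddle points. In each one the reacting atoms form a ring of five atoms. Which distances do you look at? Those of the two forming bonds. For the pairing of C6 with C1, the optimised structure has lengths of 2.29 Å for C6-C1 and 2.48 Å for N3-C7 at the transition state of the methoxymethyl-bearing carbon at nitrogen path. The pairing of C6 with C7 comes with lengths of 2.30 Å for C6-C7 and 2.47 Å for N3-C1 at the transition state of the methoxymethyl-bearing carbon at carbon path.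

Where does that leave the fork? In the calculation, the barrier in electronic energy above the separated molecules at ωB97M-V/def2-TZVP//B3LYP-D3(BJ)/def2-SVP in the gas phase of the methoxymethyl-bearing carbon at nitrogen path and that of the methoxymethyl-bearing carbon at carbon path lie 0.1 kcal/mol apart, which counts as about the same. The methoxymethyl-bearing carbon at nitrogen path and the methoxymethyl-bearing carbon at carbon path lie too close to name a winner.

How far have the bonds come by the saddle points? Bond orders are Wiberg bond orders in the IAO basis, at B3LYP-D3(BJ)/def2-SVP. In the calculation, the transition state is early in both paths, and the two paths are about the same in the mean share of their change in bond order that the two forming bonds have made and the synchronicity, all at the transition state.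

What can you read off the two products? `COC[C@:7]12CCC[C@H:1]1[CH:6]=[N:2][NH:3]2` has N3 on C7 and C6 on C1, while `COC[C@:7]12[CH:6]=[N:2][NH:3][C@H:1]1CCC2` has C6 on C7 and N3 on C1. The reaction energy in electronic energy between the separate, relaxed molecules of the two sides at ωB97M-V/def2-TZVP//B3LYP-D3(BJ)/def2-SVP in the gas phase on the methoxymethyl-bearing carbon at nitrogen path, -71.2 kcal/mol, is lower than that on the methoxymethyl-bearing carbon at carbon path, -69.5 kcal/mol.

Is there a second pair of barriers to set beside the first? The barrier in electronic energy above the separated molecules at B3LYP-D3(BJ)/def2-SVP in the gas phase on the methoxymethyl-bearing carbon at carbon path, 4.2 kcal/mol, and that on the methoxymethyl-bearing carbon at nitrogen path, 3.9 kcal/mol, are about the same.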